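`C[Si:8](C)(C)[N:2]1CC[C@@H](C(F)(F)F)[C:3]1=[O:7]`

Si8-O7 has to be made and Si8-N2 has to be broken in `C[Si:8](C)(C)[N:2]1CC[C@@H](C(F)(F)F)[C:3]1=[O:7]>>C[Si:8](C)(C)[O:7][C:3]1=[N:2]CC[C@H]1C(F)(F)F`. The step drawn here, read from left to right, is a 1,3-shift of a silyl group from nitrogen to oxygen. The reactant, `C[Si:8](C)(C)[N:2]1CC[C@@H](C(F)(F)F)[C:3]1=[O:7]`, is a five-membered lactam. Its ring consists of N2, C3 and three further carbon atoms: two methylene groups and one methine carbon that bears a trifluoromethyl group. N2 has three neighbours as drawn: Si8, C3 and one of the methylene carbons. Si8 carries three methyl groups besides N2: a trimethylsilyl group on the ring nitrogen. C3 is the carbonyl carbon. It stands between N2 and the methine carbon and has a double bond to O7, and O7 has no other partner. Two further bonds change their order in the same step. N2-C3 rises to a double bond, and C3-O7 drops to a single bond. The trifluoromethyl group stands on the ring carbon next to C3, and neither that carbon nor the methylene groups has a bond among those that change. The methine carbon is a stereocentre, and its drawn configuration is the same on both sides of the arrow. One molecule stands on each side, with the same atoms in it. What is new in the product, `C[Si:8](C)(C)[O:7][C:3]1=[N:2]CC[C@H]1C(F)(F)F`, is a trimethylsilyl group on O7 and a double bond from C3 to N2 inside the ring: O7 now bears Si8 and C3, and N2 has two neighbours, C3 and a methylene carbon. Gas phase, electronic energies, barriers from the reactant at its lowest located minimum; the geometries come from B3LYP-D3(BJ)/def2-SVP. -3.3 kcal/mol: by so much this step's barrier moves from B3LYP-D3(BJ)/def2-SVP, 28.4 kcal/mol, to ωB97M-V/def2-TZVP, 25.1 kcal/mol. That move has a median of -2.1 kcal/mol in its class (92 steps computed alike) and runs from -3.6 kcal/mol to -1.5 kcal/mol in eight of ten: this step lies inside that span. In eight of ten or more of these steps the class's median, added to the barrier at B3LYP-D3(BJ)/def2-SVP, gave the barrier at ωB97M-V/def2-TZVP to within 1.5 kcal/mol: on a next step of the class computed alike allow for that much. On this step itself 28.4 kcal/mol with the median added gives 26.3 kcal/mol, 1.2 kcal/mol from the 25.1 kcal/mol at ωB97M-V/def2-TZVP: within that allowance; without the median added the miss is 3.3 kcal/mol; this step is itself among the 92 steps counted.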